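Which bonds have to be made and broken in `C[Si](C)(C)CN=[C:6]=[N:7]C.[O:3]=[CH:9][OH:5]>>C[Si](C)(C)C/N=[C:6](/[NH:7]C)[O:3][CH:9]=[O:5]`? N7-H5 and C6-O3 form, and O5-H5 breaks. The hydrogen H5 passes from the acid oxygen O5 to the nitrogen N7, which carries the methyl group, while the carbonyl oxygen O3 of the acid joins the central carbon C6 of the carbodiimide. C9-O5 rises to a double bond, O3-C9 drops to a single bond, and N7-C6 drops to a single bond. As drawn, from left to right, this step is an addition of a carboxylic acid to a carbodiimide over a ring of six, giving the O-acylisourea.

One saddle point stands between these two ends. How high is it, and high in what sense? Which kind of energy is being quoted, and counted from which zero?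

Start with the bare electronic energy. Here the level is ωB97M-V/def2-TZVP//B3LYP-D3(BJ)/def2-SVP in the gas phase, energies are told in electronic energy and a barrier is measured from the separated molecules, save where something else is named. Counted this way, the step has a barrier of 4.4 kcal/mol at ωB97M-V/def2-TZVP//B3LYP-D3(BJ)/def2-SVP in the gas phase, in electronic energy, above the separated molecules.

What does zero-point energy do to that number? The step now has a barrier of 4.4 kcal/mol at ωB97M-V/def2-TZVP//B3LYP-D3(BJ)/def2-SVP in the gas phase, in electronic energy with zero-point energy, above the separated molecules. Going from electronic energy to electronic energy with zero-point energy at B3LYP-D3(BJ)/def2-SVP in the gas phase moves the barrier, counted from the separated molecules, by 0.0 kcal/mol: the two values count as about the same.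

And enthalpy? Here the step has a barrier of 3.8 kcal/mol at ωB97M-V/def2-TZVP//B3LYP-D3(BJ)/def2-SVP in the gas phase, in enthalpy, above the separated molecules.

What does the free energy say? The harmonic treatment gives the step a barrier of 16.7 kcal/mol at ωB97M-V/def2-TZVP//B3LYP-D3(BJ)/def2-SVP in the gas phase, in free energy (harmonic, 1 atm), above the separated molecules. Going from electronic energy to free energy (harmonic, 1 atm) at B3LYP-D3(BJ)/def2-SVP in the gas phase raises the barrier, counted from the separated molecules, by 12.3 kcal/mol.

How does the treatment of the low modes bear on this? With those modes handled after Grimme, the step has a barrier of 17.2 kcal/mol at ωB97M-V/def2-TZVP//B3LYP-D3(BJ)/def2-SVP in the gas phase, in free energy (low modes after Grimme, 1 atm), above the separated molecules.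

What remains is the standard state. The standard state names the pressure or concentration at which every species is taken to stand when a free energy is quoted, and for a dissolved species it is a concentration. On the molar scale, the harmonic treatment comes to a barrier of 14.8 kcal/mol at ωB97M-V/def2-TZVP//B3LYP-D3(BJ)/def2-SVP in the gas phase, in free energy (harmonic, 1 M), above the separated molecules. On that same scale, the low-mode treatment comes to a barrier of 15.3 kcal/mol at ωB97M-V/def2-TZVP//B3LYP-D3(BJ)/def2-SVP in the gas phase, in free energy (low modes after Grimme, 1 M), above the separated molecules.

From where is the barrier counted? So far the zero has been the separated molecules. The two partners also form a complex, and the count can start there. From the complex, the step has a barrier of 16.1 kcal/mol at ωB97M-V/def2-TZVP//B3LYP-D3(BJ)/def2-SVP in the gas phase, in electronic energy, above the complex of the two partners. The same zero, with the low modes after Grimme, gives a barrier of 15.6 kcal/mol at ωB97M-V/def2-TZVP//B3LYP-D3(BJ)/def2-SVP in the gas phase, in free energy (low modes after Grimme, 1 atm), above the complex of the two partners. Counted from the complex of the two partners the barrier in electronic energy at B3LYP-D3(BJ)/def2-SVP in the gas phase is 16.6 kcal/mol higher than counted from the separated molecules. The depth of the complex is no sharp number here: in a double-zeta basis close partners borrow each other's basis functions, and that lowers both the complex and the transition state by a few kcal/mol against the separated molecules.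

Where does the path lead? It ends with a -7.7 kcal/mol reaction energy at ωB97M-V/def2-TZVP//B3LYP-D3(BJ)/def2-SVP in the gas phase, in electronic energy, between the minima at the two ends of the path. The calculation also has a -5.3 kcal/mol reaction energy at B3LYP-D3(BJ)/def2-SVP in the gas phase, in electronic energy, between the minima at the two ends of the path.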